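The ring of atoms in which the bonds change can be picked out by its labels in the reaction as drawn: `C=C[C:8]#[N+:7][O-:5].CN(C)C(=O)[C:3]#[N:1]>>C=C[c:8]1[n:7][o:5][c:3](C(=O)N(C)C)[n:1]1`. As drawn, from left to right, this step is a 1,3-dipolar cycloaddition of a nitrile oxide to a nitrile. C8, N7, O5, C3 and N1 are the reacting atoms, and at the saddle point they form a ring of five atoms.

What does each molecule bring to that ring? The nitrile oxide `C=C[C:8]#[N+:7][O-:5]` brings a chain of three atoms: C8, N7 and O5. C8 is joined to N7 by a triple bond, and O5 is joined to N7 by a single bond. N7 carries a formal positive charge and O5 a formal negative one. The nitrile `CN(C)C(=O)[C:3]#[N:1]` brings two atoms, C3 and N1, joined by a triple bond.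

What stands on these reacting atoms? C8 bears a vinyl group. C3 bears a dimethylamide group through that group's carbonyl carbon, and the amide nitrogen, with its two methyl groups, is bonded to that carbonyl carbon. N7, O5 and N1 bear no group: N7 is bonded to C8 and O5 alone, O5 to N7 alone, and N1 to C3 alone.

Which bonds form? Two bonds form, both between the two molecules. The new bond C8-N1 joins the carbon end of the chain to the nitrogen of the nitrile. The new bond O5-C3 joins the oxygen end of the chain to the nitrile carbon, the atom that bears the dimethylamide group.

What becomes of the bonds already there? In the product the ring closes and runs C8, N7, O5, C3, N1. C8-N7 and N1-C3 are triple in the reactants and are drawn as ring bonds in the product, where N7 and O5 carry no formal charge. The vinyl group stays on C8 and the dimethylamide group stays on C3 in the product `C=C[c:8]1[n:7][o:5][c:3](C(=O)N(C)C)[n:1]1`.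

How far have the two new bonds come at the saddle point?

A bond's progress is the share made of its change in Wiberg bond order from end to end of the path; the energies, electronic, in the gas phase, at B3LYP-D3(BJ)/def2-SVP, count from the complex of the two partners. The step has a barrier of 16.5 kcal/mol and a reaction energy of -43.3 kcal/mol. The saddle point has C8-N1 at 1.99 Å (bond order 0.35) and O5-C3 at 2.27 Å (bond order 0.20).

On the mean the two forming bonds have come 23% of their way at the saddle point; the 69 steps of its class computed alike show a median of 21%, eight of ten between 19% and 23%: this step lies at the upper edge of that span, within a point of its end. Halved at the median of their reaction energies, -52.6 kcal/mol, these steps show a median of 20% at the saddle points of the more downhill half and of 22% in the other half: in this class the bonds have come less far at the saddle points of the more downhill steps; this step is of the less downhill half. Taken class by class, 167 classes computed alike: the classes' saddle points lie at a median of 26% in the third with the most downhill median reaction energies (-107.9 kcal/mol to -35.0 kcal/mol), 39% in the middle third, 51% in the third at the uphill end (-7.8 kcal/mol to +38.4 kcal/mol); this step's class, at -52.6 kcal/mol, belongs to the first third; for related steps textbooks know this direction, the more downhill the earlier the saddle point, as the Hammond postulate. Eight of ten or more of the steps of this step's class keep within 2 points of its median; allow for as much on a next step of the class; less far the more downhill that next step is.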